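Which bonds change when this nitrone meets this alkyne, and how high is the barrier?

Good question; let us take it slowly, starting from the drawing: `C=C/[CH:9]=[N+:7](/C)[O-:5].C[C:4]#[C:2]c1ccco1>>C=C[C@@H:9]1[N:7](C)[O:5][C:4](C)=[C:2]1c1ccco1`. Look at the groups on the reacting atoms. In the nitrone, C9 carries a vinyl group and one hydrogen, and a double bond joins it to N7. N7 carries a methyl group and bears the positive formal charge, and O5, bonded to N7, bears the negative one. In the alkyne, a triple bond joins C2 to C4. C2 carries a furan ring and C4 carries a methyl group.

Now read across the arrow. C9-C2 forms and O5-C4 forms, and these new bonds tie the two molecules into one ring. C9-N7 drops to a single bond. C2-C4 drops to a double bond. The ring of the product has five atoms: C9, N7, O5, C4 and C2. In the product, C9 keeps its vinyl group and its hydrogen, C2 keeps the furan ring, and C4 and N7 each keep a methyl group. The product as drawn has no formal charges.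

As drawn, from left to right, this step is a 1,3-dipolar cycloaddition of a nitrone to an alkyne.

We need two conventions for the walk along the path. Bond orders are Wiberg bond orders in the IAO basis and charges are IAO charges. What follows is electronic energy at B3LYP-D3(BJ)/def2-SVP in the gas phase, with each barrier counted from the complex of the two partners, wherever nothing else is named.

The path runs in one stage. The pairs of atoms to watch are C9 with C2 and O5 with C4. Once 26% of the stretch of the path in which the bonds change lies behind, the electronic energy at B3LYP-D3(BJ)/def2-SVP in the gas phase has come to 16.0 kcal/mol above the complex of the two partners; C9-C2 measures 2.45 Å (bond order 0.13), O5-C4 measures 2.21 Å (0.18).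

Where does the transition state lie? The transition state lies at 45% of the stretch of the path in which the bonds change. And how high is it? The calculation gives a barrier of 19.0 kcal/mol above the complex of the two partners, in electronic energy at B3LYP-D3(BJ)/def2-SVP in the gas phase. Right beside that stands a barrier of 19.7 kcal/mol above the complex of the two partners, in electronic energy at ωB97M-V/def2-TZVP//B3LYP-D3(BJ)/def2-SVP in the gas phase. How far have the two forming bonds changed by then? The two forming bonds have made 33% of their change in bond order at the transition state, on average: by that measure (under 40% early, over 60% late) it is early; where it lies on the way, in per cent of the stretch, is another measure.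

Past the transition state, return to C9 and C2, and to O5 and C4. Once 75% of the stretch of the path in which the bonds change lies behind, the electronic energy at B3LYP-D3(BJ)/def2-SVP in the gas phase has come to 2.7 kcal/mol above the complex of the two partners; C9-C2 measures 1.87 Å (bond order 0.72), O5-C4 measures 1.67 Å (0.77). From the point at 75% of that stretch the energy has 35.7 kcal/mol yet to fall to the minimum at the product end of the path. For the step as a whole, the calculation finds a reaction energy of -33.0 kcal/mol between the minima at the two ends of the path, in electronic energy at B3LYP-D3(BJ)/def2-SVP in the gas phase.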